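The bonds to be made and broken are read from the reaction as drawn: `COC(=O)[CH:6]=[N+:8]=[N-:5].O=S(=O)(c1ccc(Cl)cc1)[C:4]#[N:1]>>COC(=O)[C@H:6]1[N:8]=[N:5][N:1]=[C:4]1S(=O)(=O)c1ccc(Cl)cc1`. As drawn, from left to right, this step is a 1,3-dipolar cycloaddition of a diazo compound to a cyano group. Two bonds have to be made, C6-C4 and N5-N1, and every pair of atoms bonded on the left stays bonded on the right, with nothing broken outright. The left side holds two molecules. One is methyl diazoacetate, `COC(=O)[CH:6]=[N+:8]=[N-:5]`: C6 carries one hydrogen and the methyl ester group and is doubly bonded to N8, which bears a formal positive charge, and N8 is doubly bonded to the terminal nitrogen N5, which bears a formal negative charge. The other is a sulfonyl cyanide, `[N:1]#[C:4]S(=O)(=O)c1ccc(Cl)cc1`: C4 is triply bonded to N1 and singly bonded to the sulfur of a sulfonyl group, and that sulfur also carries two oxygens and a para-chlorophenyl ring. The new bond C6-C4 joins the diazo carbon to the cyano carbon, and the new bond N5-N1 joins the terminal nitrogen of the diazo group to the cyano nitrogen. C6-N8 drops to a single bond. C4-N1, triple on the left, is a double bond on the right. The right side is one molecule, `COC(=O)[C@H:6]1[N:8]=[N:5][N:1]=[C:4]1S(=O)(=O)c1ccc(Cl)cc1`, with a five-membered ring of two carbons and three nitrogens, in the sequence C6, N8, N5, N1, C4. N8 and N5 carry no formal charge there. C6 has four different neighbours in the product and is drawn as a stereocentre of one defined configuration.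
The energies are electronic, in the gas phase; both levels are run on one set of geometries, from B3LYP-D3(BJ)/def2-SVP; a reaction energy is the difference between the separate, relaxed molecules of the two sides. From M06-2X/def2-TZVP to ωB97M-V/def2-TZVP this step's reaction energy goes from -8.5 kcal/mol to -13.5 kcal/mol, a shift of -5.0 kcal/mol. Within the class, over 64 counted steps, shifts run from -5.3 kcal/mol to -3.9 kcal/mol in eight cases of ten, with a median of -4.5 kcal/mol; this step, one of those counted, lies inside that span. For a further step of this class, take 4.5 kcal/mol off the value at M06-2X/def2-TZVP, and the result estimates that step's reaction energy at ωB97M-V/def2-TZVP; 0.8 kcal/mol is the margin, that span's farthest reach from its median; the margin is on the shift between the two levels alone, not on how accurate either level is. Applied to this step, the rule turns -8.5 kcal/mol into -13.0 kcal/mol (less 4.5 kcal/mol); the value computed at ωB97M-V/def2-TZVP is -13.5 kcal/mol, a gap of 0.5 kcal/mol, inside the margin; taken over unchanged, the value at M06-2X/def2-TZVP would lie 5.0 kcal/mol from the one at ωB97M-V/def2-TZVP.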